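Start with the groups around the reacting atoms in `C[C@@H:5]([C:9](C=O)=[O:2])[Si:4](C)(C)C>>C/[CH:5]=[C:9](\C=O)[O:2][Si:4](C)(C)C`: C5 carries a methyl group, a hydrogen and a trimethylsilyl group, and its neighbour C9 carries the oxygen O2 and a formyl group. The step drawn here, read from left to right, is a 1,3-shift of a silyl group from carbon to oxygen.

What do you have on the left? You have a ketone with its carbonyl carbon at C9, an aldehyde carbon bonded directly to C9, and the silicon Si4 bonded to C5, which is a stereocentre as drawn. And on the right? You have a silyl enol ether that bears an aldehyde group on C9. Which bonds are new, and which are gone? Si4-O2 forms and Si4-C5 breaks, so Si4 passes from C5 to O2. What happens between the carbon and the oxygen? C5-C9 rises to a double bond, and C9-O2 drops to a single bond. In the product C5 is no stereocentre: it carries the methyl group and the hydrogen, and the drawing puts that methyl group on the same side of the C5-C9 double bond as the formyl group on C9.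

A reaction energy is the difference between the reactant and the product, each at its lowest located minimum; electronic energies in the gas phase are used throughout; only the level of the energy changes: the geometries are those of B3LYP-D3(BJ)/def2-SVP. This step's reaction energy reads -18.6 kcal/mol at B3LYP/def2-SVP and -15.7 kcal/mol at B3LYP-D3(BJ)/def2-SVP; that is a shift of +2.9 kcal/mol. In this class, with 203 steps counted, the shift has a median of +1.4 kcal/mol, eight of ten from +0.2 kcal/mol to +2.8 kcal/mol; this step is among those counted and lies over that span. For a further step in this class, the class's rule gives its reaction energy at B3LYP-D3(BJ)/def2-SVP as the one at B3LYP/def2-SVP plus 1.4 kcal/mol, allowing 1.4 kcal/mol, that span's farthest reach from its median; the margin tells how well the one level can stand in for the other in this class, not how accurate either is. Applied to this step, the rule turns -18.6 kcal/mol into -17.2 kcal/mol (plus 1.4 kcal/mol); the value computed at B3LYP-D3(BJ)/def2-SVP is -15.7 kcal/mol; 1.5 kcal/mol apart, outside the margin.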